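Let us start with what is drawn. The reactant `C=[C:6]1[C:9](C)=[C:1](N)C[NH:5]1` is a five-membered ring that holds N5 between C6 and a methylene carbon. C6 carries a methylene group outside the ring, C9 carries a methyl group, and C1 carries an amino group. C1 and C9 are drawn with a double bond between them, and the ring methylene links C1 back to N5.

Now the product, `C=[C:6]=[C:9](C)[C@@:1]1(N)C[NH:5]1`. N5 has left C6 and sits on C1, so N5, C1 and the ring methylene make a three-membered ring. Bond by bond: N5-C1 forms, N5-C6 breaks, C1-C9 drops to a single bond, and C6-C9 rises to a double bond. C6 then holds two double bonds, one to the outer methylene and one to C9. At the saddle point the reacting atoms N5, C6, C9 and C1 form a ring of four atoms.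

We need a convention for what comes next: barriers are counted from the minimum at the reactant end of the path; unless something else is named they are given in electronic energy, in the gas phase, at B3LYP-D3(BJ)/def2-SVP. The saddle point and the minima on both sides were optimised at that level, and each other level is a single point on those structures.

What do we ask? How does the barrier of this one step differ between these levels, and by how much? And how high is it at each?

We take the shifts one level at a time. In the calculation, going from B3LYP-D3(BJ)/def2-SVP to M06-2X/def2-TZVP//B3LYP-D3(BJ)/def2-SVP, in electronic energy in the gas phase, raises the barrier, counted from the minimum at the reactant end of the path, by 4.3 kcal/mol. For the remaining level, going from B3LYP-D3(BJ)/def2-SVP to ωB97M-V/def2-TZVP//B3LYP-D3(BJ)/def2-SVP, in electronic energy in the gas phase, raises the barrier, counted from the minimum at the reactant end of the path, by 3.0 kcal/mol.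

Then we write the barriers themselves on the board in that order of levels: the barrier in electronic energy above the minimum at the reactant end of the path in the gas phase, always with the saddle point and the minima on both sides as optimised at B3LYP-D3(BJ)/def2-SVP, comes to 86.0 kcal/mol at B3LYP-D3(BJ)/def2-SVP, 90.3 kcal/mol at M06-2X/def2-TZVP and 89.0 kcal/mol at ωB97M-V/def2-TZVP.

What is left is the energy between the two ends of the path. The geometry's own level gives a reaction energy of 53.1 kcal/mol in electronic energy between the minima at the two ends of the path at B3LYP-D3(BJ)/def2-SVP in the gas phase. Next to it we write a reaction energy of 46.6 kcal/mol in electronic energy between the minima at the two ends of the path at M06-2X/def2-TZVP//B3LYP-D3(BJ)/def2-SVP in the gas phase. The list closes with a reaction energy of 48.2 kcal/mol in electronic energy between the minima at the two ends of the path at ωB97M-V/def2-TZVP//B3LYP-D3(BJ)/def2-SVP in the gas phase.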